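`CC(C)/[CH:1]=[S+:4]/[O-:7].Fc1c(F)c(F)c([CH:2]=[CH2:5])c(F)c1F>>CC(C)[C@H:1]1[S:4][O:7][C@H:2](c2c(F)c(F)c(F)c(F)c2F)[CH2:5]1`

`CC(C)/[CH:1]=[S+:4]/[O-:7].C1CC([CH:2]=[CH2:5])C1>>CC(C)[C@@H:1]1[S:4][O:7][C@@H:2](C2CCC2)[CH2:5]1`

As drawn, from left to right, either reaction is a 1,3-dipolar cycloaddition of a sulfine (a thiocarbonyl oxide) to an alkene.

The one change between the two structures is the group on C2. In the pentafluorophenyl member that group is a benzene ring with five fluorine atoms, joined to C2 through its sixth ring carbon; in the cyclobutyl member it is a saturated four-membered carbon ring, joined through one of its ring carbons. C2 is an alkene carbon and one of the reacting atoms, so the changed group sits directly on an atom that gains a new bond. The other alkene carbon, C5, is a methylene end. The sulfine is the same molecule in both members: C1 carries an isopropyl group and one hydrogen and is double-bonded to S4, which carries the formal positive charge, and S4 is bonded to O7, which carries the formal negative charge. Two bonds form: C1-C5 forms between the sulfine carbon and the methylene end, and O7-C2 forms between the oxygen and the substituted alkene carbon. No bond breaks outright. In the same step C1-S4 drops to a single bond and C5-C2 drops to a single bond. Each product is a saturated five-membered ring of C1, S4, O7, C2 and C5, with sulfur and oxygen adjacent and the formal charges gone. The isopropyl group stays on C1 and the changed group stays on C2, with C5 as the ring methylene between them.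

The zero of both barriers is the separated molecules; electronic energy and the gas phase apply to every barrier here; gaps of 1.0 kcal/mol or less are left uncalled; both levels use one set of geometries, optimised at B3LYP-D3(BJ)/def2-SVP.

At B3LYP-D3(BJ)/def2-SVP one finds a barrier of 4.6 kcal/mol for the pentafluorophenyl member and of 7.3 kcal/mol for the cyclobutyl member: the two lie 2.7 kcal/mol apart, and the pentafluorophenyl member has the lower barrier.

At B3LYP-D3(BJ)/def2-TZVP the barrier is 13.3 kcal/mol for the pentafluorophenyl member and 15.6 kcal/mol for the cyclobutyl member: the pentafluorophenyl member has the lower barrier, by 2.3 kcal/mol.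

The change from B3LYP-D3(BJ)/def2-SVP to B3LYP-D3(BJ)/def2-TZVP moves the pentafluorophenyl member's barrier by +8.7 kcal/mol and the cyclobutyl member's by +8.3 kcal/mol: the gap (the cyclobutyl member's barrier less the pentafluorophenyl member's) goes from +2.7 kcal/mol to +2.3 kcal/mol and so moves by 0.4 kcal/mol.

Taking the counted pairs of the class together, 436 pairs of 356 reactions, a gap moves by 0.9 kcal/mol in the median where a barrier moves by 9.1 kcal/mol (sizes alone), and by 1.5 kcal/mol or less in eight pairs of ten; among the 297 pairs with a called gap at B3LYP-D3(BJ)/def2-SVP the order is the same at B3LYP-D3(BJ)/def2-TZVP for 243, the other way round for none and too close to call for 54; this pair is one of those counted.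

If a further pair of this class is in question, what the gap is at B3LYP-D3(BJ)/def2-SVP serves as the estimate at B3LYP-D3(BJ)/def2-TZVP, and eight of ten stay within 1.5 kcal/mol of that; the barriers themselves move at least twice as far: 9.1 kcal/mol in the median against 0.9 kcal/mol; these numbers are on the change of level alone, not on how true either level is.

With 0.4 kcal/mol, the move of this pair's gap lies within the allowance of 1.5 kcal/mol; the order of the two holds, with the pentafluorophenyl member the lower at B3LYP-D3(BJ)/def2-SVP as at B3LYP-D3(BJ)/def2-TZVP.

How often such an estimate holds was counted on some computed cases of the class; for further cases it may hold less often.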